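`COC(=O)c1ccc(/[C:3]([CH:2]=[CH2:1])=[CH:5]/[CH:7]=[C:9]=O)cc1`

C9-C1, C7-C5, C3-C2, C9-C7, C5-C3 and C2-C1 are the bonds to account for in `COC(=O)c1ccc(/[C:3]([CH:2]=[CH2:1])=[CH:5]/[CH:7]=[C:9]=O)cc1>>COC(=O)c1ccc([C:3]2=[CH:2][CH2:1][C:9](=O)[CH:7]=[CH:5]2)cc1`.

The step drawn here, read from left to right, is a six-electron ring closure of a dienylketene to a cyclohexa-2,4-dienone.

What is the reactant? It is an open chain of six carbons, in the order C1, C2, C3, C5, C7, C9. C1 is a terminal methylene, double-bonded to C2, which bears one hydrogen. C3 is joined to C2 by a single bond and to C5 by a double bond, and it bears a benzene ring in place of a hydrogen. Para to C3, that ring carries a methyl ester group. C5 and C7 each bear one hydrogen and are joined by a single bond. C7 is double-bonded to C9, and C9 is double-bonded to oxygen: this is the ketene end of the chain.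

How is the chain drawn at its middle double bond? Across C5-C3, C2 and C7 stand on the same side, and the benzene ring stands opposite C7.

Which bonds are made and which are lost? C9-C1 forms, and it is the one new bond. No bond breaks as drawn. C7-C5 rises to a double bond, and so does C3-C2. C9-C7, C5-C3 and C2-C1 each drop to a single bond.

What is new in the product? A six-membered carbon ring, closed by C9-C1. C9 is now a ring ketone carbon, and C1 is a ring methylene. No hydrogen moves, and C3 still bears the benzene ring with its ester group.

Barriers from the minimum at the reactant end of the path, in electronic energy, in the gas phase, on geometries optimised at B3LYP-D3(BJ)/def2-SVP. This step's barrier is 6.8 kcal/mol at B3LYP-D3(BJ)/def2-SVP and 7.7 kcal/mol at B3LYP-D3(BJ)/def2-TZVP: it moves by +0.9 kcal/mol. Of its class 44 steps are computed alike: for them that move has a median of +1.0 kcal/mol, and eight of ten lie between +0.9 kcal/mol and +1.2 kcal/mol: this step lies at the lower edge of that span. For a next step of this class computed alike: add the class's median to the barrier at B3LYP-D3(BJ)/def2-SVP and allow for 0.2 kcal/mol: so near the sum came to the barrier at B3LYP-D3(BJ)/def2-TZVP in eight of ten or more of these steps. Held against this step: the sum, 7.8 kcal/mol, lies 0.1 kcal/mol from the barrier at B3LYP-D3(BJ)/def2-TZVP, 7.7 kcal/mol: inside the allowance.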